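Let us start with what stands on the board. The reactant is `[H]/N=[CH:7]\[C:3](N)=[CH:8]/C`, an open chain. C7 is the imine carbon: it is doubly bonded to a nitrogen that carries a hydrogen, it carries H7, and it is singly bonded to C3. C3 bears the amino group and is doubly bonded to C8. C8 carries a hydrogen and the methyl group. The product is `[H]/N=[C:7]1\[CH:3](N)[CH:8]1C`, a three-membered ring of C7, C3 and C8 with the imine nitrogen now outside the ring on C7.

We can list the changes from the two drawings. C7-C8 forms, and that is the bond that makes the ring. H7 moves to the neighbouring carbon: C7-H7 breaks and C3-H7 forms. C3-C8 drops to a single bond. At the transition state the reacting atoms form a ring of four atoms, namely C7, H7, C3 and C8.

Before we look at anything computed, we hear somebody who saw only these drawings. The forecaster reasoned that moving H7 away from C7 would leave a carbene-like centre at C7. It thought that this hydrogen shift should be the costly part, because a strong bond to hydrogen would have to be given up and the conjugated system would be interrupted. The forecaster expected the saddle point to be a matter of the hydrogen transfer, with C7 and C8 still apart. It reasoned that the ring would close only afterwards, in a second stage through the same single saddle. So the forecaster expected C3-H7 to change before C7-C8. With the hydrogen pictured midway and the ring still open, the forecaster judged that the transition state should be central. For the height, the forecaster thought of hydrogen shifts between neighbouring vinyl carbons and guessed accordingly.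

Now we walk the path from the reactant end. Two conventions for everything that comes: the level is B3LYP-D3(BJ)/def2-SVP in the gas phase and the energies are given in electronic energy, unless something else is named; a barrier is counted from the minimum at the reactant end of the path; and bond orders are Wiberg bond orders in the IAO basis.

We begin at the start of the stretch and look at the distance across from C7 to C8 and at where H7 sits. There, 2% into the stretch of the path in which the bonds change, the electronic energy at B3LYP-D3(BJ)/def2-SVP in the gas phase stands at 46.3 kcal/mol above the minimum at the reactant end of the path; C3-H7 is 2.14 Å long (bond order 0.00), C7-C8 is 2.06 Å long (0.16), C7-H7 is 1.10 Å long (0.91).

Next we go to the middle and keep our eyes on the same three bonds. In the computed path, 50% into that stretch the energy stands at 83.0 kcal/mol; C3-H7 is 1.96 Å long (bond order 0.05), C7-C8 is 1.64 Å long (0.67), C7-H7 is 1.12 Å long (0.82).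

Which of the bonds is the one that moves there? Concerning the sequence, the blind forecast that C3-H7 would change before C7-C8 along the path does not hold: along the path C3-H7 lags behind C7-C8. The same question can be put for the bond that H7 leaves, and along the path C7-C8 changes before C7-H7.

How many stages does this make? The blind forecast that the path would run in two stages does not hold: the path has a single stage.

Where does the top of the path lie? We find that the transition state lies at 68% of the stretch of the path in which the bonds change. As to its position, the blind forecast that the transition state would be central holds: judged by how far the bond changes have come, the transition state is central.

What remains is the height. The saddle point corresponds to a barrier of 90.1 kcal/mol in electronic energy above the minimum at the reactant end of the path at B3LYP-D3(BJ)/def2-SVP in the gas phase. A single-point energy on the same geometries yields a barrier of 90.9 kcal/mol in electronic energy above the minimum at the reactant end of the path at ωB97M-V/def2-TZVP//B3LYP-D3(BJ)/def2-SVP in the gas phase. On the height itself, the blind forecast of 62.0 kcal/mol for the barrier in electronic energy above the minimum at the reactant end of the path at B3LYP-D3(BJ)/def2-SVP in the gas phase lies 28.1 kcal/mol under the calculated value.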